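A: On seeing `C#C[C@H]1[NH:2][C@H:5]1C#N` and `C#C[C@H]1[NH2+:2][C-:5]1C#N`, the forecaster thought of a proton shift between two atoms that are directly bonded to each other. H5 sits on C5, the ring carbon that carries the cyano group, and it ends on the ring nitrogen N2.

B: What changes in the drawing, then?

A: Two bonds. C5-H5 breaks and N2-H5 forms. The reacting atoms C5, N2 and H5 make a ring of three atoms at the transition state. The product is drawn with a positive formal charge on N2 and a negative one on C5.

B: How did the forecaster get from there to a barrier?

A: The forecaster reasoned that a hydrogen bridging two bonded atoms could not reach a linear arrangement between its partners. It reasoned that bonding to both partners would therefore be poor at the top. The forecaster also argued that a product with separated charges and no surrounding medium should lie high above the reactant. It thought that the cyano group would help the carbanion somewhat, and it thought that the ethynyl group would be too remote to count. The forecaster concluded that the barrier should exceed the height of the product by the cost of the tight triangle.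

B: And the look of the transition state?

A: The forecaster expected it to be late, since the product was thought to lie so high. It pictured H5 closer to N2 than to C5, and it expected the bond to carbon to be considerably stretched.

B: Geometry comes next. Where do the two bonds start and end?

A: The calculation gives C5-H5 measuring 1.10 Å at the reactant end of the path, and N2-H5 measuring 1.02 Å at the product end of the path. At the saddle point it finds N2-H5 at 1.21 Å and C5-H5 at 1.35 Å at the transition state, with a single imaginary frequency of 1467i cm-1.

B: Which bond carries that mode?

A: In the calculation, of the stretching of the two forming and breaking bonds in the imaginary mode, C5-H5 makes up 54%.

B: Lengths alone say little about bonding. What do the bond orders give?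

A: A convention is needed here: by bond order is meant the Wiberg bond order in the IAO basis, by charge the IAO charge, at B3LYP-D3(BJ)/def2-SVP. The calculation shows N2-H5 with a bond order of 0.48 at the transition state and C5-H5 with a bond order of 0.40. By its count, the two forming and breaking bonds have made 55% of their change in bond order on average. As for the course of the path, along the path the bonds change in one stage.

B: Does charge build up on the carbon?

A: The calculation puts -0.06 e on C5 at the reactant end of the path and then -0.21 e on C5 at the transition state. For the migrating hydrogen it gives 0.18 e on H5 at the reactant end of the path and 0.29 e on H5 at the transition state.

B: Now the energies. On what footing?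

A: Throughout, energies are given in electronic energy at ωB97M-V/def2-TZVP//B3LYP-D3(BJ)/def2-SVP in the gas phase, unless something else is named, and a barrier is counted from the minimum at the reactant end of the path. For the product the calculation gives a reaction energy of 41.5 kcal/mol in electronic energy between the minima at the two ends of the path at ωB97M-V/def2-TZVP//B3LYP-D3(BJ)/def2-SVP in the gas phase.

B: And the climb itself?

A: The calculation reports that on this one geometry the barrier in electronic energy above the minimum at the reactant end of the path in the gas phase comes to 63.4 kcal/mol at B3LYP-D3(BJ)/def2-SVP, 66.0 kcal/mol at M06-2X/def2-TZVP and 64.1 kcal/mol at ωB97M-V/def2-TZVP.

B: Then the guesses, one at a time. The barrier?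

A: On the height, the blind forecast of 50.0 kcal/mol for the barrier in electronic energy above the minimum at the reactant end of the path at ωB97M-V/def2-TZVP//B3LYP-D3(BJ)/def2-SVP in the gas phase came out 14.1 kcal/mol too low.

B: The position along the path?

A: On that point, the blind forecast that the transition state would be late does not hold: the transition state is central.

B: The forming bond?

A: For the bond to nitrogen, the blind forecast of 1.28 Å for N2-H5 at the transition state came out 0.07 Å too long, which counts as a hit.

B: And the breaking one?

A: For the bond to carbon, the forecast of 1.42 Å for C5-H5 came out 0.07 Å too long, which counts as a hit.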